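In `COC(=O)[CH:7]=[N+:4]=[N-:5].C/[N:6]=[CH:1]/CC(F)F>>COC(=O)[C@@H:7]1[N:4]=[N:5][N:6](C)[C@@H:1]1CC(F)F`, two bonds have to be made, C7-C1 and N5-N6. The step drawn here, read from left to right, is a 1,3-dipolar cycloaddition of a diazo compound to an imine. Beside the two new bonds, C7-N4 drops to a single bond, and C1-N6 drops to a single bond. The diazo compound is the species on the left: its chain runs from C7 through N4 to the terminal N5, with double bonds drawn along both links, a formal positive charge on N4 and a formal negative charge on N5. C7 bears one hydrogen and a methyl ester group, attached through the carbonyl carbon of the ester. The imine has its double bond between C1 and N6. N6 bears a methyl group, and C1 bears one hydrogen and a methylene group, which in turn carries a difluoromethyl group. The methyl group and the methylene group are drawn trans across the double bond of the imine. The new bonds join the ends of the two molecules: C7, the carbon end of the diazo chain, bonds to the imine carbon C1, and the terminal nitrogen N5 bonds to the imine nitrogen N6. The link between N4 and N5 is drawn double on both sides of the arrow. At the saddle point C7, N4, N5, N6 and C1 make up a ring of five atoms, and the carbonyl group of the ester is s-trans to the C7-N4 bond. The product contains a new five-membered ring of two carbons and three consecutive nitrogens, and it carries no formal charges. In this ring C7 keeps its hydrogen and ester group, C1 keeps its hydrogen and fluorinated side chain, and N6 keeps its methyl group. C7 and C1 are both stereocentres in the product as drawn. Geometries from B3LYP-D3(BJ)/def2-SVP; on them electronic energies in the gas phase, barriers from the separated molecules. At B3LYP/def2-SVP this step's barrier is 27.1 kcal/mol, at B3LYP-D3(BJ)/def2-SVP 18.2 kcal/mol: a move by -8.9 kcal/mol. Eight of ten of the 61 steps of its class computed alike show a move between -10.2 kcal/mol and -6.6 kcal/mol, with a median of -8.5 kcal/mol: this step lies inside that span. Add the class's median to a barrier at B3LYP/def2-SVP: in eight of ten or more of these steps the sum lay within 1.9 kcal/mol of the barrier at B3LYP-D3(BJ)/def2-SVP; on a next step of the class allow for as much. This step's own sum, 18.6 kcal/mol, misses its barrier at B3LYP-D3(BJ)/def2-SVP by 0.4 kcal/mol: within the allowance; taken as it is, the barrier at B3LYP/def2-SVP misses that at B3LYP-D3(BJ)/def2-SVP by 8.9 kcal/mol; this step is itself among the 61 steps counted.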